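I start with the ring of five atoms in which the bonds change. The step as drawn is `CCC/[C:4](C)=[S+:6]/[O-:5].OC[C:7]#[CH:8]>>CCC[C@:4]1(C)[S:6][O:5][CH:8]=[C:7]1CO`. As drawn, from left to right, this step is a 1,3-dipolar cycloaddition of a sulfine (a thiocarbonyl oxide) to an alkyne. This sulfine has two forms, and this step starts from the one with the larger group on carbon across from the oxygen; its barrier and reaction energy count from that form alone. I fix the names: partner A is `CCC/[C:4](C)=[S+:6]/[O-:5]`, which bears C4, O5 and S6, and partner B is `[CH:8]#[C:7]CO`, which bears C7 and C8.

Now I walk the ring. C4 is double-bonded to S6, and S6 holds O5. S6 carries the formal plus charge, O5 the formal minus. C7 and C8 are the triple-bonded pair. C4 bears a methyl group and a propyl group. C7 bears the hydroxymethyl group, and C8 bears a hydrogen. Two bonds form: C4-C7 and O5-C8. C4-S6 drops to a single bond. C7-C8 drops to a double bond.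

Two things are open. How far has each new bond come at the saddle point? Is one ahead of the other?

I take the geometry. The saddle point has lengths of 2.31 Å for C4-C7 and 2.06 Å for O5-C8 at the transition state. The product end has a C4-C7 distance of 1.52 Å at the product end of the path and an O5-C8 distance of 1.35 Å.

Distances alone leave me short, so I turn to bonding. One convention applies here: by bond order is meant the Wiberg bond order in the IAO basis, by charge the IAO charge, at B3LYP-D3(BJ)/def2-SVP. The calculation has a bond order of 0.31 for C4-C7 at the transition state and a bond order of 0.35 for O5-C8. C4-C7 stands at 32% of its change in bond order, and O5-C8 stands at 31% of its change in bond order. C4-C7 and O5-C8 are about equally far along at the transition state. The other three bonds of the ring show a bond order of 1.31 for C4-S6 at the transition state, a bond order of 2.45 for C7-C8 and a bond order of 1.13 for S6-O5.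

Where does that place the saddle point on the path? This is an early transition state, and the path runs in one stage.

Which partner gives electrons? I check the frontier orbitals. The gap from the HOMO of partner A to the LUMO of partner B at B3LYP-D3(BJ)/def2-SVP, 6.8 eV, is larger than the gap from the HOMO of partner B to the LUMO of partner A at B3LYP-D3(BJ)/def2-SVP, 5.7 eV. Next I check the charges. On partner A, I set O5 with a charge of -0.80 e at the reactant end of the path beside O5 with a charge of -0.68 e at the transition state. Over each whole partner I count a net charge of 0.00 e on partner A at the transition state and a net charge of 0.00 e on partner B at the transition state.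

How high is the climb? Unless something else is named, an energy here is an electronic energy at ωB97M-V/def2-TZVP on geometries from B3LYP-D3(BJ)/def2-SVP in the gas phase and a barrier is counted from the complex of the two partners. This step has a barrier that comes to 29.1 kcal/mol in electronic energy above the complex of the two partners at ωB97M-V/def2-TZVP//B3LYP-D3(BJ)/def2-SVP in the gas phase.

What does bending the partners cost? The electronic distortion energy of partner B at B3LYP-D3(BJ)/def2-SVP in the gas phase, 10.4 kcal/mol, is smaller than that of partner A, 16.3 kcal/mol. Once bent, the two have an electronic interaction energy of -11.6 kcal/mol between the two distorted partners at the transition state at B3LYP-D3(BJ)/def2-SVP in the gas phase.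

Where does the step end? The path closes with a reaction energy of -42.9 kcal/mol in electronic energy between the minima at the two ends of the path at ωB97M-V/def2-TZVP//B3LYP-D3(BJ)/def2-SVP in the gas phase.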